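How far apart do the two calculations put the barrier of `C=[C:9]1[C-:2](O)[C@H:3](C)[N@H+:7]1N>>C=[C:9](/[C:2](O)=[CH:3]\C)[NH:7]N`, and what do I allow on a next step of this kind?

Good question, and we start from the bonds: N7-C3 breaks, C2-C3 rises to a double bond, and no bond forms between atoms that were apart. The steps classed with this one are steps that start from one molecule, taken from a public data set and computed anew; they share one pattern of bonds with it: a carbon-nitrogen bond breaks and a carbon-carbon single bond becomes a double bond. In the steps of one class the same bonds change and the same ones share an atom; the members have at most 10 non-hydrogen atoms.

Now read the reactant. It is a four-membered ring of three carbons and one nitrogen, and going round it you meet C9, C2, C3 and N7. C9 bears a methylene group through an exocyclic double bond. C2 bears a hydroxyl group and, as drawn, the formal negative charge. C3 is a stereocentre with one hydrogen and a methyl group. N7 is a stereocentre too: it bears one hydrogen, an amino group and the formal positive charge.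

The product is an uncharged open chain. Its new double bond joins C2, the hydroxyl carbon, to C3, now a trigonal carbon with its hydrogen and methyl group, and with the methylene double bond on C9 it makes a conjugated diene. N7, now a neutral nitrogen and no stereocentre, is bonded to C9 and ends the chain with its amino group.

Counted from the minimum at the reactant end of the path: electronic energies, gas phase, geometries from B3LYP-D3(BJ)/def2-SVP throughout. This step's barrier is 11.6 kcal/mol at B3LYP-D3(BJ)/def2-SVP and 14.9 kcal/mol at ωB97M-V/def2-TZVP: it moves by +3.3 kcal/mol. For that change the class's median is +2.2 kcal/mol over 87 steps computed alike; eight of ten lie between +0.6 kcal/mol and +4.3 kcal/mol; this step lies inside that span. What carries over to a next step computed alike is the barrier at B3LYP-D3(BJ)/def2-SVP plus the class's median, with an allowance of 2.1 kcal/mol, as an estimate of the barrier at ωB97M-V/def2-TZVP: it held in eight of ten or more of these steps. This step's own two misses: 3.3 kcal/mol with nothing added, 1.1 kcal/mol with the median added (13.8 kcal/mol against 14.9 kcal/mol); the second is within the allowance. The 87 steps counted include this step.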